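What could the forecaster see? Two drawn reactants, `C[C:1]#[C:8]O` and `C[C:7](N)=[O:2]`, and the drawn product `C[C:1]1=[C:8](O)[C:7](C)(N)[O:2]1`. It knew which bonds change. It knew the method and the medium. It saw no geometry, no energy, no bond order.

I read the drawings myself. C1 and C8 share a triple bond. C8 bears a hydroxyl group and C1 a methyl group. C7 is the carbonyl carbon, bonded to a methyl group, an amino group and O2. In the product a ring of four atoms holds C1, C8, C7 and O2. C7-C8 forms. O2-C1 forms. C7-O2 drops to a single bond. C8-C1 drops to a double bond.

Now the forecast. The forecaster reasoned that the hydroxyl oxygen pushes density onto C1 and leaves C8 poorer. It reasoned that the amino nitrogen feeds the carbonyl group, so that O2 would be rich in electrons and C7 only a weak electrophile. To the forecaster the two new bonds joined rich to rich and poor to poor. It thought that charge could therefore not guide the approach, and that the amide's delocalisation would have to be given up. Both points should push the barrier up, the forecaster argued.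

On geometry, the forecaster assumed that neither new bond would be clearly further along. It expected the two at comparable lengths, with the carbon-carbon contact the longer one. It reasoned that carbon-carbon bonds are longer in general and that the oxygen could come closer. The forecaster judged the driving force to be small, so it expected a central transition state.

Now the calculation. I take geometry before energy. The saddle point shows lengths of 1.72 Å for C7-C8 and 2.27 Å for O2-C1 at the transition state. For what follows, bond orders are Wiberg bond orders in the IAO basis and charges are IAO charges, at B3LYP-D3(BJ)/def2-SVP on the data set's geometries. On how far each new bond has come: C7-C8 has made 64% of its change in bond order at the transition state, and O2-C1 has made 24% of its change in bond order. So C7-C8 is clearly further along, against the forecaster's guess that neither new bond would be. The average is my next question: the two forming bonds have made 44% of their change in bond order on average. The two weakened bonds appear as C7-O2 with a bond order of 1.22 and C8-C1 with a bond order of 1.95. I also look at charge at the carbonyl pair, and the calculation gives C7 with a charge of 0.42 e and O2 with a charge of -0.68 e.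

Now I need energies, and a convention comes with them: energies are given in electronic energy at B3LYP-D3/TZVP in the gas phase, unless something else is named, and a barrier is counted from the separate reactants, each as the data set optimised it on its own. The energies are the RGD1 data set's own, at B3LYP-D3/TZVP; the set assigned the saddle point to this reaction with a trained classifier and reports no path followed from it at a DFT level; bond orders and charges are ours, at B3LYP-D3(BJ)/def2-SVP on the data set's geometries. The calculation gives a barrier of 56.0 kcal/mol in electronic energy at B3LYP-D3/TZVP in the gas phase (above the separate reactants, each as the data set optimised it on its own). Between the two sides it gives a reaction energy of -4.2 kcal/mol in electronic energy at B3LYP-D3/TZVP in the gas phase (between the molecules of the two sides, each as the data set optimised it on its own). For the way back it gives a reverse barrier of 60.2 kcal/mol in electronic energy at B3LYP-D3/TZVP in the gas phase (above the product as the data set optimised it on its own).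

Now the verdicts, one at a time. On the carbon-carbon contact: the blind forecast of 2.10 Å for C7-C8 at the transition state came out 0.38 Å too long. On the oxygen-carbon contact: the forecast of 1.95 Å for O2-C1 came out 0.32 Å too short. On where the saddle point sits: the blind forecast that the transition state would be central holds: the transition state is central. On the height: the blind forecast of 38.0 kcal/mol for the barrier in electronic energy at B3LYP-D3/TZVP in the gas phase (above the separate reactants, each as the data set optimised it on its own) came out 18.0 kcal/mol too low.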